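Look at the two reactants as drawn before anything else. The amino member is `[H]/N=[CH:1]\[C:2](=C)/[C:4](N)=[CH:7]\C` and the hydrogen member is `[H]/N=[CH:1]\[C:2](=C)/[CH:4]=[CH:7]\C`. In both, the imine carbon C1 hangs on C2, C2 also carries a terminal methylene group, C4 is joined to C2 and to C7, and C7 bears a methyl group. What has to happen? C2-C1 breaks, C1-C7 forms, and the product is an allene, as in `[H]/N=[CH:1]\[C:2](=C)/[C:4](N)=[CH:7]\C>>[H]/N=[CH:1]\[CH:7](C)[C:4](N)=[C:2]=C`. The reacting atoms C1, C2, C4 and C7 make a ring of four atoms at the transition state.

Where does the one change sit? On C4, which carries either an amino group or a hydrogen. C4 keeps all its neighbours; it stands between C2 and C7, next to both atoms that trade the imine carbon.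

What would you guess from this alone? The forecaster pictured the three carbons as an allyl-like unit whose middle atom would carry next to nothing of the developing charge. It reasoned that a donor on that middle atom could give the transition state only weak help. The forecaster thought the amino nitrogen would be conjugated in the reactant and would stabilise it, and that this conjugation would be given up at the saddle point. The forecaster expected the hydrogen member to have the lower barrier, with a gap between the two.

A word on conventions: unless something else is named, an energy here is an electronic energy at ωB97M-V/def2-TZVP on geometries from B3LYP-D3(BJ)/def2-SVP in the gas phase, and a barrier is counted from the minimum at the reactant end of the path. On which member comes out where, the blind forecast that the hydrogen member would have the lower barrier does not hold: the barrier in electronic energy above the minimum at the reactant end of the path at ωB97M-V/def2-TZVP//B3LYP-D3(BJ)/def2-SVP in the gas phase for the hydrogen member, 94.2 kcal/mol, is higher than that for the amino member, 82.7 kcal/mol. As for the size of the gap, the blind forecast of 3.0 kcal/mol for the gap by which the hydrogen member would lie below the other, both barriers taken in electronic energy above the minimum at the reactant end of the path at ωB97M-V/def2-TZVP//B3LYP-D3(BJ)/def2-SVP in the gas phase, came out 14.5 kcal/mol too large. Set side by side, the barrier in electronic energy above the minimum at the reactant end of the path at ωB97M-V/def2-TZVP//B3LYP-D3(BJ)/def2-SVP in the gas phase of the amino member lies 11.5 kcal/mol below that of the hydrogen member.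

Now go into each transition state. Start with the bond that is given up: C2-C1 at the transition state of the amino member, 1.99 Å, is shorter than that bond at the transition state of the hydrogen member, 2.10 Å. Then the new bond: C1-C7 at the transition state of the amino member, 1.98 Å, is shorter than that bond at the transition state of the hydrogen member, 2.13 Å. Within the hydrogen member, C1-C7 at the transition state of the hydrogen member, 2.13 Å, and C2-C1, 2.10 Å, are about the same. For the position along the path, bond orders are Wiberg bond orders in the IAO basis and charges are IAO charges, at B3LYP-D3(BJ)/def2-SVP, and the transition state is central in both members. Where does each step end? In the calculation, the reaction energy in electronic energy between the minima at the two ends of the path at ωB97M-V/def2-TZVP//B3LYP-D3(BJ)/def2-SVP in the gas phase for the hydrogen member, 14.7 kcal/mol, and that for the amino member, 15.4 kcal/mol, are about the same.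

That leaves the charges on the reacting atoms. On the migrating carbon, the charge on C1 at the transition state of the hydrogen member, 0.11 e, and that at the transition state of the amino member, 0.09 e, are about the same. At the receiving end, the charge on C7 at the transition state of the hydrogen member, -0.19 e, is more positive than that at the transition state of the amino member, -0.22 e. At the end that is left, the charge on C2 at the transition state of the hydrogen member, -0.07 e, is more positive than that at the transition state of the amino member, -0.15 e. Which charge goes with the barrier in this pair? In this pair the lower barrier in electronic energy above the minimum at the reactant end of the path at ωB97M-V/def2-TZVP//B3LYP-D3(BJ)/def2-SVP in the gas phase goes with the more negative charge on C2 at the transition state.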